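A: Start with the groups in `C[CH2:9][C@H:3](C=O)[N+:7](C)(C)[O-:2]`. C3 carries a formyl group, one hydrogen and the nitrogen N7. N7 carries two methyl groups and the oxygen O2, and as drawn it bears the positive formal charge while O2 bears the negative one.

B: And next to C3?

A: C9, a methylene carbon that also carries a methyl group. H9 is one of its two hydrogens.

B: So the path from O2 to H9 through the skeleton runs over N7, C3 and C9?

A: Yes, and those are the atoms to watch. The step as drawn is `C[CH2:9][C@H:3](C=O)[N+:7](C)(C)[O-:2]>>C/[CH:9]=[CH:3]\C=O.C[N:7](C)[OH:2]`.

B: What comes out of it?

A: Two molecules. One is `C/[CH:9]=[CH:3]\C=O`, with the formyl group still on C3 and the methyl group still on C9. The other is `C[N:7](C)[OH:2]`, where N7 keeps both methyl groups and O2 now carries the former H9.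

B: Which changes take it there?

A: The oxygen takes the hydrogen from C9, the nitrogen parts from C3, and the two carbons end up joined by a double bond, all in the same step.

B: And the formyl group?

A: It is drawn the same on both sides, and in the product its carbon is joined to the double bond at C3.

B: What shape does the saddle point take?

A: In the transition state the formyl group's carbonyl is s-trans to the forming C9-C3 double bond.

B: How high is it?

A: No structure was relaxed in a solvent: each number there rests on single points at the gas-phase geometries and is set against the gas phase; energies are electronic, at B3LYP-D3(BJ)/def2-SVP, the barrier counted from the minimum at the reactant end of the path; 0.5 kcal/mol or less counts as about the same. For this step the calculation gives a barrier of 11.3 kcal/mol in the gas phase.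

B: The conductor-like model raises the barrier by 4.6 kcal/mol in acetonitrile and raises it by 2.5 kcal/mol in toluene.

A: SMD raises the barrier by 3.4 kcal/mol in acetonitrile and raises it by 1.1 kcal/mol in toluene.

B: Between the conductor-like model and SMD the barrier differs most for toluene: by 1.4 kcal/mol, SMD's being the lower.

A: By charge is meant the IAO charge.

B: The named atoms are the hydrogen H9, the oxide oxygen O2, the nitrogen N7, and the carbons C3 and C9: H9-O2 forms, H9-C9 breaks, C3-N7 breaks and C9-C3 rises to a double bond.

A: The named atoms bear 0.30 e less charge, whatever its sign, at the transition state than at the reactant end of the path. In every 100 steps computed alike whose named atoms bear over 0.10 e less charge, signs aside, at the transition state, acetonitrile in the conductor-like model lowers the barrier in 31, raises it in 32 and leaves it about the same in 37: this step belongs to the 32 with the higher barrier; in SMD acetonitrile raises this step's barrier. This step's gas-phase barrier is better taken from ωB97M-V/def2-TZVP, which on the same geometries gives 24.1 kcal/mol.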